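Start with the groups next to the metal, and keep the whole step in view: `CC1=CC(=O)[C@@]2(O[C@H]2[C:2](CC(C)C)=[O:4])C(=O)N1.[RuH:5]<-1<-2<-3<-4<-5<-6([N](CC[NH2:3]1)S(=O)(C)=O)<-[cH]1[cH]6[cH]5[cH]4[cH]2[cH]13>>CC1=CC(=O)[C@@]2(O[C@H]2[C@@H:2](CC(C)C)[OH:4])C(=O)N1.[Ru:5]<-1<-2<-3<-4<-56([N](CC[NH:3]6)S(=O)(=O)C)<-[cH]6[cH]5[cH]4[cH]3[cH]2[cH]16`. Geometries and energies come from OrbMol v2 (a neural network potential). The ligands of Ru5 at the start include benzene and a mesylated ethylenediamine. That diamine closes a chelate ring on Ru5 through its sulfonylated nitrogen and through N3, the amine nitrogen, which carries H3. H5 sits directly on Ru5 as the hydride, and the benzene ring holds the metal through all its carbons. The step is the reduction of a carbonyl group by a ruthenium hydride and the amine bound beside it. The carbonyl here is the ketone C2-O4. An isobutyl group sits on C2, and an epoxide sits on its other side. The far carbon of that epoxide also belongs to a lactam ring, which carries a methyl group and a ring ketone of its own. Those outlying groups stay as drawn, while the action stays at C2 and O4. As drawn, C2-H5 and O4-H3 form while Ru5-H5 and N3-H3 break. The drawn product is a secondary alcohol with a defined stereocentre at C2, and the metal fragment ends as an amido complex. The two molecules make up a single complex at the start and at the end.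

The drawing leaves these open. Which hydrogen has got further at the top of the climb? Is the N3 nitrogen still firmly on Ru5 there? Does C2-O4 still look like a ketone? Do the moving hydrogens travel in line between their partners? Is the path a single passage, or does it stop at an intermediate? What does the climb cost, and does the step end uphill?

No bond lengths are given for the start and the end, as too few were checked. The hydride still bridges metal and carbon at the transition state, nearer to carbon, while the proton is on the move. Ru5-H5 comes to 1.92 Å in the transition state, and C2-H5 is 1.22 Å at the saddle point. On the proton side, at the transition state N3-H3 measures 1.17 Å, and O4-H3 is 1.34 Å at the saddle point. The angle Ru5-H5-C2 is 143° in the transition structure, and the angle N3-H3-O4 is 166° at the saddle point. O4-C2 is 1.33 Å at the saddle, and at the saddle point Ru5-N3 reads 2.10 Å. The path runs through to the alcohol, and it is less sure that no ion pair, with the hydride alone moved, lies on the way behind a saddle point of its own.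

OrbMol v2 was fitted to ωB97M-V/def2-TZVPD, and a small network trained at that level on like steps corrected the electronic energies. Zero-point energy is left out of the electronic energies, and a hydrogen moves in this step. Gas-phase electronic energy is meant, counted from the starting form. The step demands a climb of 19.2 kcal/mol to the saddle point. Only one starting conformer and arrangement of the partners was followed. The step ends 6.6 kcal/mol above its start, and the alcohol complex faces a return barrier of 12.6 kcal/mol.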